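For `N/[N:8]=[C:2](\N)[C:9](=[O:5])[NH:1]O>>N[N:8]([C:2](N)=[C:9]=[O:5])[NH:1]O`, N1-N8 forms and N1-C9 breaks. A nitrogen-nitrogen bond forms, a carbon-nitrogen bond breaks, a carbon-carbon single bond becomes a double bond and a carbon-nitrogen double bond becomes a single bond: this pattern the step shares with the other members of its class, steps that start from one molecule, all from a public data set, all recomputed alike. The class takes in which changing bonds share an atom and leaves out all else in a structure; in size the members go up to 9 non-hydrogen atoms. The reactant is a single open-chain molecule with no ring, and the reacting atoms sit in a row: N1, C9, C2, N8. C9 is a carbonyl carbon, double-bonded to O5 and joined to N1 in an amide link. N1 bears one hydrogen and a hydroxy group. C2 is joined to C9 by a single bond, carries an amino group, and is double-bonded to N8. N8 bears an amino group of its own. N1 and N8 are the two ends of the row, and the step joins them while N1 leaves C9. C9-C2 rises to a double bond and C2-N8 drops to a single bond. At the saddle point four of the five labelled atoms form a ring, and the fifth lies outside it. New in the product are a chain of three nitrogens, made up of the amino nitrogen, N8 and N1, and a ketene unit running C2, C9, O5. C2 now bears its amino group and N8, and N8 bears its amino group, C2 and N1. Geometries from B3LYP-D3(BJ)/def2-SVP; on them electronic energies in the gas phase, barriers from the minimum at the reactant end of the path. From B3LYP/def2-SVP to B3LYP-D3(BJ)/def2-SVP this step's barrier goes from 80.3 kcal/mol to 79.9 kcal/mol: by -0.4 kcal/mol. Eight of ten of the 67 steps of its class computed alike show a move between -1.0 kcal/mol and 0.0 kcal/mol, with a median of -0.4 kcal/mol: this step lies inside that span. A small median move, -0.4 kcal/mol: the allowance is what to mind; the barrier at B3LYP-D3(BJ)/def2-SVP of a next step computed alike is estimated by its barrier at B3LYP/def2-SVP with the class's median added, give or take 0.6 kcal/mol: in the class itself that held for eight of ten or more of the steps. Taken as it is, this step's barrier at B3LYP/def2-SVP misses the one at B3LYP-D3(BJ)/def2-SVP by 0.4 kcal/mol; the class's median added gives a sum of 79.9 kcal/mol, 0.0 kcal/mol away: within the allowance. This step is one of the 67 steps counted.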